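`CC/[CH:7]=[CH:3]/[CH2:8][CH2:4]/[CH:2]=[CH:6]/C`

Two bonds carry this rearrangement: C6-C7 forms, and C4-C8 breaks. Read the starting diene `CC/[CH:7]=[CH:3]/[CH2:8][CH2:4]/[CH:2]=[CH:6]/C` along its chain. C7 and C3 share one double bond, C2 and C6 the other, and the two methylene carbons C8 and C4 tie the two alkenes to each other. C7 bears an ethyl group and C6 a methyl group. In the product `CC[C@H:7]([C@@H:6](C)[CH:2]=[CH2:4])[CH:3]=[CH2:8]` those two carbons are joined, each is now a stereocentre, and each carries a vinyl group. The double bonds have moved over by one position. C2-C4 rises to a double bond and C8-C3 rises to a double bond. C6-C2 drops to a single bond and C3-C7 drops to a single bond.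

At the saddle point the reacting atoms C6, C7, C3, C8, C4 and C2 form a ring of six atoms, and its shape is a chair. That saddle point and the minima on both sides of it were optimised at B3LYP-D3(BJ)/def2-SVP in the gas phase. The other levels are single points on those structures.

For somebody who wants to use such a result, two questions are open. How high is the barrier of this step? And how much does the answer depend on the level that is asked?

One convention comes before any energy: barriers are counted from the reactant at its lowest located minimum; unless something else is named they are given in electronic energy, in the gas phase, at B3LYP-D3(BJ)/def2-SVP.

With the geometry's own level, the step has a barrier of 35.1 kcal/mol in electronic energy above the reactant at its lowest located minimum at B3LYP-D3(BJ)/def2-SVP in the gas phase. The next level keeps the name of the method and takes another basis set, and it yields a barrier of 35.1 kcal/mol in electronic energy above the reactant at its lowest located minimum at B3LYP-D3(BJ)/def2-TZVP//B3LYP-D3(BJ)/def2-SVP in the gas phase. The last level changes both parts of the name, and there the calculation finds a barrier of 38.2 kcal/mol in electronic energy above the reactant at its lowest located minimum at M06-2X/6-311+G(d,p)//B3LYP-D3(BJ)/def2-SVP in the gas phase.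

What does the step cost or pay back overall? The geometry's own level arrives at a reaction energy in electronic energy between the separate, relaxed molecules of the two sides at B3LYP-D3(BJ)/def2-SVP in the gas phase that comes to 4.1 kcal/mol. Next in line comes a reaction energy in electronic energy between the separate, relaxed molecules of the two sides at B3LYP-D3(BJ)/def2-TZVP//B3LYP-D3(BJ)/def2-SVP in the gas phase that comes to 4.2 kcal/mol. The third level has a reaction energy in electronic energy between the separate, relaxed molecules of the two sides at M06-2X/6-311+G(d,p)//B3LYP-D3(BJ)/def2-SVP in the gas phase that comes to 2.3 kcal/mol.

Now the shifts of the barrier against the geometry's own level, in the same order. In electronic energy in the gas phase, the change from B3LYP-D3(BJ)/def2-SVP to B3LYP-D3(BJ)/def2-TZVP//B3LYP-D3(BJ)/def2-SVP moves the barrier, counted from the reactant at its lowest located minimum, by 0.0 kcal/mol, which counts as about the same. In electronic energy in the gas phase, the change from B3LYP-D3(BJ)/def2-SVP to M06-2X/6-311+G(d,p)//B3LYP-D3(BJ)/def2-SVP raises the barrier, counted from the reactant at its lowest located minimum, by 3.1 kcal/mol.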